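In `c1ccc([C:10]([CH:6]=[C:2]=[O:1])=[O:7])cc1.CO[C:5]#[CH:9]>>CO[c:5]1[o:7][c:10](-c2ccccc2)[cH:6][c:2](=[O:1])[cH:9]1` two bonds have to be made, O7-C5 and C2-C9, and none has to be broken outright. As drawn, from left to right, this step is a [4+2] cycloaddition of an alpha-oxoketene with an alkyne to a 4H-pyran-4-one. The alpha-oxoketene `[O:1]=[C:2]=[CH:6][C:10](=[O:7])c1ccccc1` carries a chain of four atoms: O7 is double-bonded to C10, C10 is singly bonded to C6, and C6 is double-bonded to C2. C10 also bears the phenyl group, C6 bears one hydrogen, and C2 carries two double bonds, one to C6 and one to O1. The alkyne `[CH:9]#[C:5]OC` supplies two further atoms, C5 and C9, joined by a triple bond. C5 bears the methoxy group through its oxygen, and C9 is the terminal carbon with one hydrogen. O7 and C2 are the two ends of the chain, C5 and C9 are the two ends of the triple bond, and each end of the chain becomes bonded to one end of the triple bond. O7-C5 joins the oxygen of the ketone carbonyl to the alkyne carbon that bears the methoxy group. C2-C9 joins the ketene carbon to the alkyne carbon that bears the hydrogen. Between these new bonds the drawn bond orders change: O7-C10 drops to a single bond, C10-C6 rises to a double bond, C6-C2 drops to a single bond, and C5-C9 drops to a double bond. The product `CO[c:5]1[cH:9][c:2](=[O:1])[cH:6][c:10](-c2ccccc2)[o:7]1` contains a new six-membered ring of one oxygen and five carbons, made up of O7, C5, C9, C2, C6 and C10. Its ring oxygen O7 links the methoxy-bearing C5 to the phenyl-bearing C10, and C2 carries O1 as a carbonyl oxygen. In this class two molecules meet at the saddle point; level, geometries and harmonic frequencies: B3LYP-D3(BJ)/def2-SVP, gas phase; both barriers count from the separated molecules. Added here is the change in zero-point energy, the energy that a molecule's vibrations keep even at absolute zero. A correction of +0.9 kcal/mol leads from 3.0 kcal/mol in electronic energy to 3.9 kcal/mol with zero-point energy. 239 reactions of the class are counted: their median correction is +1.0 kcal/mol, and four of five run from +0.7 kcal/mol to +1.3 kcal/mol. Among these reactions a correction of +1.0 kcal/mol brought the electronic barrier to the one with zero-point energy, within a margin of 0.3 kcal/mol, in at least four cases in five. This reaction's own sum, 4.0 kcal/mol, misses the computed 3.9 kcal/mol by 0.1 kcal/mol: inside the margin.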